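Reading `COC(=O)[C:8](C#N)=[N+:2]=[N-:3].CC[C:6]#[CH:7]>>CC[C:6]1=[CH:7][N:3]=[N:2][C@:8]1(C#N)C(=O)OC`, the bonds to be made are C8-C6 and N3-C7. As drawn, from left to right, this step is a 1,3-dipolar cycloaddition of a diazo compound to an alkyne. The drawing has no bond that breaks outright. The diazo compound is `COC(=O)[C:8](C#N)=[N+:2]=[N-:3]`. Its C8 is joined to N2, with N3 as the outer nitrogen, and it carries a cyano group and a methyl ester group but no hydrogen. N2 bears the formal positive charge and N3 the formal negative charge. The alkyne is `[CH:7]#[C:6]CC`, a terminal alkyne of four carbons, in which C6 bears an ethyl group and C7 bears the one hydrogen. C8-N2, a double bond in the diazo compound, drops to a single bond. C6-C7, drawn triple in the alkyne, is drawn double in the product. That product, `CC[C:6]1=[CH:7][N:3]=[N:2][C@:8]1(C#N)C(=O)OC`, is a five-membered ring of C8, N2, N3, C7 and C6 with no formal charge on any atom. Its C8 holds four different groups, the ring neighbours C6 and N2 along with the cyano and ester groups, and it is drawn as a stereocentre of one configuration. The level is B3LYP-D3(BJ)/def2-SVP throughout, and the kind of energy is electronic; a solvent model enters by single points alone, on the geometries optimised in the gas phase; the zero of every barrier is the separated molecules. The barrier of this step is 15.2 kcal/mol in the gas phase, 16.9 kcal/mol in a conductor-like polarizable continuum model of toluene; that makes a shift of +1.7 kcal/mol. Among the steps counted for the class, 739 in all, the barrier shifts by a median of +1.0 kcal/mol, in eight of ten steps by +0.1 kcal/mol to +1.7 kcal/mol; this step belongs to those counted and lies at the upper edge of that span. If a further step of this class is in question, the class's rule gives that step's barrier in the conductor-like model of toluene as the one in the gas phase plus 1.0 kcal/mol; the margin that goes with the estimate is 0.9 kcal/mol (so far does the span reach from its median); what the margin covers is the shift's spread among the counted steps, not a model's error; at 0.9 kcal/mol the margin is over half of the median's 1.0 kcal/mol: the rule says which way the barrier shifts rather than how far. Worked through for this step, 15.2 kcal/mol plus 1.0 kcal/mol equals 16.2 kcal/mol; in the conductor-like model of toluene the calculation finds 16.9 kcal/mol, so that 0.7 kcal/mol lies between the two, inside the margin; with nothing added the gap would be 1.7 kcal/mol.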